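On seeing `O=[C:3]1[CH2:7][C:4](c2ccc(F)cc2)=[C:9](C(F)(F)F)[CH2:6][O:8]1>>O=[C:3]=[O:8].Fc1ccc([C:4](=[CH2:7])[C:9](C(F)(F)F)=[CH2:6])cc1`, the forecaster thought of a ring coming apart into two molecules. The step drawn here, read from left to right, is a retro-hetero-Diels-Alder loss of carbon dioxide from a 3,6-dihydro-2-pyranone to a diene.

The ring of the reactant has six atoms: the carbonyl carbon C3, the ring oxygen O8, the methylene carbons C6 and C7, and the alkene carbons C4 and C9. C7 joins C3 to C4, and O8 joins C3 to C6. C4 bears the fluorophenyl group and C9 bears the trifluoromethyl group. Two ring bonds break, C7-C3 and C6-O8. As drawn, C7-C4 and C9-C6 each rise to a double bond, C4-C9 drops to a single bond, and O8-C3 rises to a double bond. So C3 leaves with its two oxygens as carbon dioxide, and the chain C7, C4, C9, C6 remains as the diene.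

The forecaster reasoned that both ring bonds would loosen in one transition state. It pictured the double bond between C4 and C9 migrating outward while a second carbonyl would build up on C3. The forecaster argued that the gain of a second strong carbon-oxygen double bond should ease the loss of carbon dioxide. It expected an electronic energy change close to thermoneutral, and it reasoned that this would still leave a real climb. The aryl group on C4 was thought to stabilise the developing allylic character at C4 and C7. The trifluoromethyl group on C9 was thought to draw density from the alkene and soften the transition state slightly. The forecaster judged C6-O8 to be the weaker and more polar of the two ring bonds. It expected C7-C3 to wait on the building of the second carbonyl. Both bonds should be stretched well past their normal lengths at the transition state, but neither should be fully broken. With a profile close to thermoneutral and both bonds partly broken, the transition state should sit near the middle of the path.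

In the calculation, the path crosses a saddle point with a single imaginary frequency of 471i cm-1. C7-C3 makes up 57% of the stretching of the two breaking bonds in the imaginary mode, and C6-O8 makes up 43% of the stretching of the two breaking bonds in the imaginary mode. The two ring bonds begin as C7-C3 at 1.52 Å at the reactant end of the path and C6-O8 at 1.43 Å. The carbon-carbon bond comes to C7-C3 at 1.75 Å at the transition state. The forecast of 2.20 Å for C7-C3 is 0.45 Å longer than the calculated value. The carbon-oxygen bond comes to C6-O8 at 2.21 Å. The forecast of 2.10 Å for C6-O8 is 0.11 Å shorter than the calculated value and counts as a hit.

Lengths give one view of the saddle point, and electron counts give another. Here, by bond order is meant the Wiberg bond order in the IAO basis, by charge the IAO charge, at B3LYP-D3(BJ)/def2-SVP. The two departing bonds carry a C7-C3 bond order of 0.63 at the transition state and a C6-O8 bond order of 0.26. Beside them stand a C7-C4 bond order of 1.26, a C9-C6 bond order of 1.53 and an O8-C3 bond order of 1.52. The bond between the two alkene carbons shows a C4-C9 bond order of 1.29. C7-C3 has made 35% of its change in bond order, and C6-O8 has made 72% of its change in bond order. The two breaking bonds have made 53% of their change in bond order on average. As to the look of the transition state, the blind forecast that the transition state would be central holds: the transition state is central. At the transition state, C6-O8 is further along than C7-C3. Along the path the bonds change in one stage, and along the path C6-O8 changes before C7-C3.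

That leaves the energetics, and for these energies are given in electronic energy at M06-2X/def2-TZVP//B3LYP-D3(BJ)/def2-SVP in the gas phase, unless something else is named, and a barrier is counted from the minimum at the reactant end of the path. Across the whole step the calculation arrives at a -2.5 kcal/mol reaction energy in electronic energy between the minima at the two ends of the path at M06-2X/def2-TZVP//B3LYP-D3(BJ)/def2-SVP in the gas phase. For the climb itself it finds a barrier in electronic energy above the minimum at the reactant end of the path at M06-2X/def2-TZVP//B3LYP-D3(BJ)/def2-SVP in the gas phase that comes to 44.5 kcal/mol. The blind forecast of 38.0 kcal/mol for the barrier in electronic energy above the minimum at the reactant end of the path at M06-2X/def2-TZVP//B3LYP-D3(BJ)/def2-SVP in the gas phase lies 6.5 kcal/mol under the calculated value.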